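`C=[C:7]1N[C@H:2]([OH:1])[C@:5]1(C)O>>C=[C:7]1N[C@@H:2]1[C:5](C)(O)[OH:1]`: C2-C7 and C5-O1 have to form, C5-C7 and C2-O1 have to break. What changes in this step is this: a carbon-carbon bond forms, a carbon-oxygen bond forms, a carbon-carbon bond breaks and a carbon-oxygen bond breaks; the class of this step holds steps that start from one molecule, taken from two public data sets and computed anew, that share one pattern of such changes with it. Of a structure only the changing bonds, and which of them have an atom in common, decide on membership; 10 non-hydrogen atoms is the largest member's size.

The reactant is one neutral molecule with a four-membered ring, made up of C7, a nitrogen bearing one hydrogen, C2 and C5. C7 carries an exocyclic methylene group through a carbon-carbon double bond, and its ring neighbours are the nitrogen and C5. C2 carries one hydrogen and the hydroxyl oxygen O1, and its ring neighbours are the nitrogen and C5. C5 is a fully substituted ring carbon: beside its ring bonds to C2 and C7 it carries a methyl group and a second hydroxyl group, whose oxygen has no label. C2 and C5 are the two stereocentres as drawn. The oxygen O1 starts on C2 and ends on C5, while C7 starts on C5 and ends on C2. At the saddle point the reacting atoms C2, C7, C5 and O1 form a ring of four atoms. New in the product is a three-membered ring of C7, the nitrogen and C2, closed by the new bond C2-C7. C5 now stands outside the ring as a substituent on C2, and it bears two hydroxyl groups, O1 among them, beside its methyl group, which leaves it no longer a stereocentre.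

B3LYP-D3(BJ)/def2-SVP for energies, geometries and harmonic frequencies alike, an ideal gas at 298.15 K and 1 atm; in this class one molecule passes through the saddle point, and barriers count from the minimum at the reactant end of the path. From electronic to Gibbs free energy a barrier adds three changes: zero-point energy, thermal enthalpy, and entropy times minus the temperature. In free energy the barrier of this step reads 91.9 kcal/mol, in electronic energy 95.8 kcal/mol: they differ by the correction, -3.9 kcal/mol. Taken alone the entropy term amounts to -0.9 kcal/mol; with one molecule, translation is kept and rotation nearly so, and what changes is vibration. 92 steps counted for the class: a median correction of -4.9 kcal/mol, four in five between -6.5 kcal/mol and -2.4 kcal/mol; this step's correction lies inside that range. With 4.9 kcal/mol taken off, the electronic barrier met the barrier in free energy within 2.5 kcal/mol in at least four of five counted steps; the same serves for a further step of the class. What the median correction gives here, 90.9 kcal/mol, misses the computed 91.9 kcal/mol by 1.0 kcal/mol: inside the margin.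

How often such an estimate holds was counted on some computed cases of the class; for further cases it may hold less often.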